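Start with the groups around the reacting atoms in `C[C:3](=[C:2](O)O)/[CH:5]=[CH:1]/C`. C2 carries two hydroxyl groups and is double-bonded to C3. C3 bears a methyl group and is joined by a single bond to C5. C5 has one hydrogen and is double-bonded to C1, which carries one hydrogen and the other methyl group. The four carbons C2, C3, C5 and C1 thus make up a chain of two double bonds with a single bond between them, with C2 and C1 as its ends.

The product is `C[C:3]1=[CH:5][CH:1](C)[C:2]1(O)O`, a ring of four carbons. To get there, C2-C1 forms as a new bond between the two chain ends. C2-C3 drops to a single bond, C3-C5 rises to a double bond, and C5-C1 drops to a single bond. In the product C2 still holds both hydroxyl groups, and C1 still holds its methyl group, now next to C2. At the saddle point the reacting atoms form a ring of four atoms.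

For somebody who wants to use such a ring closure, two things are open. How high is the climb to that saddle point? And how much does the answer move when the same structures are handed to another level of theory? One note on conventions comes ahead of the energies: barriers are counted from the minimum at the reactant end of the path; unless something else is named they are given in electronic energy, in the gas phase, at B3LYP-D3(BJ)/def2-SVP.

With the geometry's own level the ring closure has a barrier in electronic energy above the minimum at the reactant end of the path at B3LYP-D3(BJ)/def2-SVP in the gas phase that comes to 42.6 kcal/mol. What do the other levels make of it? Next in line, the closure of C2-C1 shows a barrier in electronic energy above the minimum at the reactant end of the path at B3LYP/def2-SVP//B3LYP-D3(BJ)/def2-SVP in the gas phase that comes to 43.5 kcal/mol. Another level returns a barrier in electronic energy above the minimum at the reactant end of the path at M06-2X/def2-TZVP//B3LYP-D3(BJ)/def2-SVP in the gas phase that comes to 44.4 kcal/mol. The remaining one yields a barrier in electronic energy above the minimum at the reactant end of the path at ωB97M-V/def2-TZVP//B3LYP-D3(BJ)/def2-SVP in the gas phase that comes to 42.6 kcal/mol.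

Where does the product end of the path lie? The geometry's own level has a 10.9 kcal/mol reaction energy in electronic energy between the minima at the two ends of the path at B3LYP-D3(BJ)/def2-SVP in the gas phase. Then comes an 11.6 kcal/mol reaction energy in electronic energy between the minima at the two ends of the path at B3LYP/def2-SVP//B3LYP-D3(BJ)/def2-SVP in the gas phase. The calculation also finds a 7.8 kcal/mol reaction energy in electronic energy between the minima at the two ends of the path at M06-2X/def2-TZVP//B3LYP-D3(BJ)/def2-SVP in the gas phase. The list closes with a 5.4 kcal/mol reaction energy in electronic energy between the minima at the two ends of the path at ωB97M-V/def2-TZVP//B3LYP-D3(BJ)/def2-SVP in the gas phase.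

Now the shifts of the barrier against the geometry's own level, in the same order. As for the dispersion term, at B3LYP-D3(BJ)/def2-SVP, in electronic energy, the D3(BJ) dispersion term moves the barrier, counted from the minimum at the reactant end of the path, by 0.9 kcal/mol, which counts as about the same. Going from B3LYP-D3(BJ)/def2-SVP to M06-2X/def2-TZVP//B3LYP-D3(BJ)/def2-SVP, in electronic energy in the gas phase, raises the barrier, counted from the minimum at the reactant end of the path, by 1.8 kcal/mol. Going from B3LYP-D3(BJ)/def2-SVP to ωB97M-V/def2-TZVP//B3LYP-D3(BJ)/def2-SVP, in electronic energy in the gas phase, moves the barrier, counted from the minimum at the reactant end of the path, by 0.0 kcal/mol, which counts as about the same.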